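How high is the barrier of this step, and what does its transition state look like?

Start with what the forecaster could see: the structures, the bonds that change, the level and the medium. It could see no number of the calculation. The step as drawn is `Clc1ccccc1/[CH:1]=[CH:2]/[O:5][CH2:9][C:8]#[CH:3]>>Clc1ccccc1[C@@H:1]([CH:3]=[C:8]=[CH2:9])[CH:2]=[O:5]`.

As drawn, from left to right, this step is a propargyl Claisen-type [3,3]-sigmatropic rearrangement to an allene.

Walk along the reactant. The aryl ring with its ortho chlorine is attached to C1, C1 is double-bonded to C2, and C2 carries O5. O5 is joined to the methylene carbon C9, C9 is joined to C8, and C8 is triple-bonded to the terminal carbon C3. On the product side, C1 is bonded to the aryl ring, to C2 of the aldehyde group and to C3 of the allene. The drawing asks for two main changes: O5-C9 breaks and C1-C3 forms. Around them, C2-O5 rises to a double bond, C9-C8 rises to a double bond and C1-C2 drops to a single bond. The triple bond between C8 and C3 ends as a double bond of the allene.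

Now for the reasoning from those structures. The forecaster pictured the six atoms C1, C2, O5, C9, C8 and C3 in one cyclic array. The forecaster reasoned that the aryl group would stabilise partial radical or cationic character at C1. The forecaster inferred a somewhat dissociative transition state, with the carbon-oxygen bond already stretched and the new carbon-carbon bond still long. The forecaster argued that the conjugation of the aryl ring with the C1-C2 double bond would be lost as C1 pyramidalizes, and that this would add to the barrier. It reasoned that the alkyne end would be a less willing partner than an alkene. The forecaster expected the organising of the chain to cost free energy as well. The forecaster concluded that both bonds would stand at a like stage of making and breaking, and that the transition state would be central.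

Let us turn to the calculation. The level is ωB97M-V/def2-TZVP//B3LYP-D3(BJ)/def2-SVP in the gas phase and the energies are given in free energy (low modes after Grimme, 1 M), unless something else is named; a barrier is counted from the reactant at its lowest located minimum. The climb comes out as a 29.9 kcal/mol barrier in free energy (low modes after Grimme, 1 M) above the reactant at its lowest located minimum at ωB97M-V/def2-TZVP//B3LYP-D3(BJ)/def2-SVP in the gas phase. The blind forecast of 31.0 kcal/mol for the barrier in free energy (low modes after Grimme, 1 M) above the reactant at its lowest located minimum at ωB97M-V/def2-TZVP//B3LYP-D3(BJ)/def2-SVP in the gas phase was 1.1 kcal/mol too high, which counts as a hit. Across the whole step, the calculation has a reaction energy in free energy (low modes after Grimme, 1 M) between the separate, relaxed molecules of the two sides at ωB97M-V/def2-TZVP//B3LYP-D3(BJ)/def2-SVP in the gas phase that comes to -21.4 kcal/mol.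

Next comes the geometry, one bond at a time. For the new bond, the optimised structures have a C1-C3 distance of 1.52 Å at the product end of the path and a C1-C3 distance of 2.23 Å at the transition state. The forecast of 2.25 Å for C1-C3 was 0.02 Å too long, which counts as a hit. For the bond that breaks, the path has an O5-C9 distance of 1.42 Å at the reactant end of the path and an O5-C9 distance of 1.84 Å at the transition state. The forecast of 1.95 Å for O5-C9 was 0.11 Å too long, which counts as a hit.

The saddle point itself has a single imaginary frequency of 493i cm-1. Of the stretching of the two forming and breaking bonds in the imaginary mode, O5-C9 makes up 63%. The path has a single stage.

That leaves the look of the transition state, and for it we need one definition. By bond order is meant the Wiberg bond order in the IAO basis, by charge the IAO charge, at B3LYP-D3(BJ)/def2-SVP. The two main bonds show a bond order of 0.30 for C1-C3 at the transition state and a bond order of 0.49 for O5-C9. The neighbouring bonds in the ring show a bond order of 1.39 for C2-O5, a bond order of 1.37 for C9-C8 and a bond order of 1.43 for C1-C2. The alkyne end has a bond order of 2.46 for C8-C3. C1-C3 has covered 31% of the way to its product bond order, and O5-C9 has covered 48% of the way to its product bond order. On average the two forming and breaking bonds stand at 39% of their change in bond order. The blind forecast that the transition state would be central does not hold: this is an early transition state.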